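`[H]/[N:1]=[C:5]([C:2](N)=O)/[CH:9]=[CH:6]/O`

What has to happen to the skeleton? C2-C6 forms and C2-C5 breaks: the carboxamide carbon C2 leaves the imine carbon C5 and arrives at C6, the carbon that bears the hydroxyl group. The reactant is `[H]/[N:1]=[C:5]([C:2](N)=O)/[CH:9]=[CH:6]/O`, with C5 joined to N1, to C2 and to C9, and with C9 joined to C6. The product is `N[C:2](=O)[CH:6](O)[CH:9]=[C:5]=[NH:1]`. In the drawn structures C6-C9 drops to a single bond and C5-C9 rises to a double bond, so that C9, C5 and N1 end as a chain of two cumulated double bonds, while C6 ends as a carbon with four single bonds. The amide group thus moves from one end of the three-carbon chain C5, C9, C6 to the other.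

What does the saddle point look like? Four of the five labelled atoms form a ring there, and one of the changing bonds lies outside that ring.

Now the sceptic's questions. How high is the barrier for such a shift of a carbon group? And how far does the answer depend on the level chosen to evaluate it? Before any energy can be weighed, the convention has to be fixed: unless something else is named, an energy here is an electronic energy at B3LYP-D3(BJ)/def2-SVP in the gas phase, and a barrier is counted from the minimum at the reactant end of the path. All stationary points were optimised at B3LYP-D3(BJ)/def2-SVP; every other level is a single point on those structures.

The starting value for the migration of C2 is a barrier of 72.6 kcal/mol in electronic energy above the minimum at the reactant end of the path at B3LYP-D3(BJ)/def2-SVP in the gas phase. What lies at the other end of the path? The calculation finds a reaction energy of 12.7 kcal/mol in electronic energy between the minima at the two ends of the path at B3LYP-D3(BJ)/def2-SVP in the gas phase.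

What does the dispersion term contribute? Leaving it out yields a barrier of 73.3 kcal/mol in electronic energy above the minimum at the reactant end of the path at B3LYP/def2-SVP//B3LYP-D3(BJ)/def2-SVP in the gas phase. As for the size of the effect, at B3LYP-D3(BJ)/def2-SVP, in electronic energy, the D3(BJ) dispersion term moves the barrier, counted from the minimum at the reactant end of the path, by 0.7 kcal/mol, which counts as about the same.

Next in line is a different functional with a triple-zeta basis set. What does it say of the same saddle point? The answer is a barrier of 75.9 kcal/mol in electronic energy above the minimum at the reactant end of the path at M06-2X/def2-TZVP//B3LYP-D3(BJ)/def2-SVP in the gas phase. Against the geometry's own level, in electronic energy in the gas phase, the change from B3LYP-D3(BJ)/def2-SVP to M06-2X/def2-TZVP//B3LYP-D3(BJ)/def2-SVP raises the barrier, counted from the minimum at the reactant end of the path, by 3.4 kcal/mol. For the two ends of the path this level has a reaction energy of 9.0 kcal/mol in electronic energy between the minima at the two ends of the path at M06-2X/def2-TZVP//B3LYP-D3(BJ)/def2-SVP in the gas phase.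

One level remains, with the same triple-zeta basis set. For the product side it returns a reaction energy of 9.4 kcal/mol in electronic energy between the minima at the two ends of the path at ωB97M-V/def2-TZVP//B3LYP-D3(BJ)/def2-SVP in the gas phase. For the migration itself it comes to a barrier of 75.8 kcal/mol in electronic energy above the minimum at the reactant end of the path at ωB97M-V/def2-TZVP//B3LYP-D3(BJ)/def2-SVP in the gas phase. Set beside the starting value, in electronic energy in the gas phase, the change from B3LYP-D3(BJ)/def2-SVP to ωB97M-V/def2-TZVP//B3LYP-D3(BJ)/def2-SVP raises the barrier, counted from the minimum at the reactant end of the path, by 3.3 kcal/mol.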